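`C[C:6]#[C:7]C.CC(=O)OC[S:1][OH:8]`

When the group on S1 is swapped, what becomes of the barrier of this addition to an alkyne, and what becomes of the transition state?

The acetoxymethyl member is drawn as `C[C:6]#[C:7]C.CC(=O)OC[S:1][OH:8]>>CC(=O)OC[S@:1](/[C:7](C)=[CH:6]/C)=[O:8]`. The pentafluorophenyl member is drawn as `C[C:6]#[C:7]C.Fc1c(F)c(F)c([S:1][OH:8])c(F)c1F>>C/[CH:6]=[C:7](\C)[S@:1](c1c(F)c(F)c(F)c(F)c1F)=[O:8]`. Both start from the alkyne `C[C:6]#[C:7]C`, with its triple bond between C6 and C7. In both, C7-S1 forms, C6-H8 forms and O8-H8 breaks, C6-C7 drops to a double bond, and S1 ends as the sulfur of a sulfoxide, doubly bonded to O8.

The difference lies in the group on S1. In one reactant a methylene carbon joins S1 and carries the acetoxy oxygen; in the other a ring carbon joins S1, and the ring bears five fluorine atoms. The varied group sits directly on an atom that gains a bond. How high is the barrier in each member? And at the transition state, is it the bond at S1 that differs, or the transfer of H8?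

Energies come first. Energies are given in electronic energy at ωB97M-V/def2-TZVP//B3LYP-D3(BJ)/def2-SVP in the gas phase and a barrier is counted from the separated molecules, unless something else is named. In the calculation, going from the pentafluorophenyl member to the acetoxymethyl member raises the barrier in electronic energy above the separated molecules at ωB97M-V/def2-TZVP//B3LYP-D3(BJ)/def2-SVP in the gas phase by 3.0 kcal/mol, from 19.2 kcal/mol to 22.2 kcal/mol.

That leaves the transition state. The group stands on S1. The next bond to ask about is C7-S1. How long is it in each member? In the computed structures, C7-S1 at the transition state of the acetoxymethyl member, 2.41 Å, is shorter than that bond at the transition state of the pentafluorophenyl member, 2.45 Å.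

Then comes H8, which moves from O8 to C6. What are the distances around it? The optimised structures have 1.36 Å for C6-H8 and 2.41 Å for C7-S1 and 1.23 Å for O8-H8 at the transition state of the acetoxymethyl member, beside 1.36 Å for C6-H8 and 2.45 Å for C7-S1 and 1.24 Å for O8-H8 at the transition state of the pentafluorophenyl member.

For the next question, the bond orders are of Wiberg's kind, in the IAO basis, at B3LYP-D3(BJ)/def2-SVP. How far has each of the three bonds come from its starting order? The two members are about the same in the C6-H8 distance, the O8-H8 distance, the share of its change in bond order that C6-H8 has made, the share of its change in bond order that C7-S1 has made and the share of its change in bond order that O8-H8 has made, all at the transition state.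

Within a single member, how evenly do the bonds change? O8-H8 and C6-H8 are about equally far along at the transition state of the pentafluorophenyl member. At the transition state of the acetoxymethyl member, O8-H8 and C6-H8 are about equally far along, and at the transition state of the acetoxymethyl member, O8-H8 and C7-S1 are about equally far along. Where on the path does the saddle point lie? The transition state is central in both members.

Where does the step end? With the products reached, the calculation finds that the reaction energy in electronic energy between the separate, relaxed molecules of the two sides at ωB97M-V/def2-TZVP//B3LYP-D3(BJ)/def2-SVP in the gas phase for the acetoxymethyl member, -22.5 kcal/mol, is higher than that for the pentafluorophenyl member, -23.7 kcal/mol.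

What do the barriers look like at the level used for the geometries? Computed that way, the barrier in electronic energy above the separated molecules at B3LYP-D3(BJ)/def2-SVP in the gas phase for the acetoxymethyl member, 16.0 kcal/mol, is higher than that for the pentafluorophenyl member, 12.9 kcal/mol.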